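Start at the reactant end of the path, before any bond has started to change, with the step as drawn: `COC(OC)c1cc[c:8](-[c:5]2[n:9][o:4][c:7](=O)[o:1]2)cn1>>COC(OC)c1cc[c:8]([N:9]=[C:5]=[O:1])cn1.O=[C:7]=[O:4]`. The starting molecule, `COC(OC)c1cc[c:8](-[c:5]2[n:9][o:4][c:7](=O)[o:1]2)cn1`, has two rings joined by a single bond. One is a pyridine. The other is a five-membered ring of C5, N9, O4, C7 and O1, and C7 also carries a carbonyl oxygen outside that ring, an atom with no label. The step drawn here, read from left to right, is a loss of carbon dioxide from a dioxazolone to an isocyanate (the Lossen type).

Take the five-membered ring atom by atom. C5 is double-bonded to N9, single-bonded to O1 and single-bonded to C8 of the pyridine. N9 has O4 as its other neighbour, O4 is joined to C7, and C7 is joined to O1, which closes the ring at C5.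

Two molecules leave the step: the isocyanate `COC(OC)c1cc[c:8]([N:9]=[C:5]=[O:1])cn1` and carbon dioxide, `O=[C:7]=[O:4]`. In the isocyanate the chain runs from C8 through N9 and C5 to O1. The carbon dioxide is made of C7, O4 and the carbonyl oxygen.

One bond forms: C8-N9. Three bonds break: C8-C5, N9-O4 and C7-O1. The pyridine carbon C8 thereby changes its partner from C5 to N9 in the same step. C5-O1 rises to a double bond, and O4-C7 rises to a double bond. C5 has a double bond to N9 on both sides of the arrow.

What stands on or next to these atoms? C8 is a carbon of the pyridine with two ring neighbours, each carrying a hydrogen, and one of these neighbours is bonded to the ring nitrogen. On the other side of that nitrogen is the ring carbon that bears a dimethoxymethyl group, a single carbon with two methoxy groups and a hydrogen. This ring carbon stands para to C8. N9, O4 and O1 carry no substituent in the reactant, and C7 has only its carbonyl oxygen. The pyridine is the one substituent on the dioxazolone, and it stands at C5.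

At B3LYP-D3(BJ)/def2-SVP in the gas phase: electronic energies, counted from the minimum at the reactant end of the path; a bond's progress is the share made of its change in Wiberg bond order between the path's two ends. 41.8 kcal/mol up to the saddle point, -46.5 kcal/mol from end to end of the path. The saddle point has C8-N9 at 2.15 Å (bond order 0.16), C8-C5 at 1.53 Å (bond order 0.85), N9-O4 at 1.93 Å (bond order 0.35) and C7-O1 at 2.15 Å (bond order 0.19). There the four forming and breaking bonds have come 45% of their way on the mean; in its class, 65 steps computed alike, the median is 45% and eight of ten lie between 44% and 46%: this step lies at that median. Of these steps the half with a reaction energy of -46.0 kcal/mol or under has its saddle points at a median of 45%, the other half at 46%: within a point of each other: in this class the two halves do not part; this step is of the more downhill half. Its class beside two others computed alike, in the order of their median reaction energies; each gives that median and the median of how far the bonds have come at the saddle points: this step's own class, 65 steps: -46.0 kcal/mol, 45%; 53 steps of the kind a [2+2] cycloaddition of a ketene with an alkene to a cyclobutanone: -28.4 kcal/mol, 41%; 333 steps of the kind a cheletropic loss of carbon monoxide from a cyclic ketone to a diene: +28.4 kcal/mol, 58%. On a next step of this step's class allow for one point to either side of the class's median: eight of ten or more of its steps lie within that.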